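The diene `COC(=O)[C:7]([C:8](C)=[CH2:6])=[CH2:1]` carries an ester group on C7 and a methyl group on C8. Its two methylene ends are C1, bonded to C7, and C6, bonded to C8. The aldehyde `FC(F)(F)[CH:2]=[O:3]` carries a trifluoromethyl group on C2, which is doubly bonded to O3. Drawn in full, the step is `COC(=O)[C:7]([C:8](C)=[CH2:6])=[CH2:1].FC(F)(F)[CH:2]=[O:3]>>COC(=O)[C:7]1=[C:8](C)[CH2:6][C@@H:2](C(F)(F)F)[O:3][CH2:1]1`. C6-C2 forms and C1-O3 forms, and these two new bonds join the two molecules into a six-membered ring. C8-C7 rises to a double bond, C6-C8 drops to a single bond, C7-C1 drops to a single bond and C2-O3 drops to a single bond. The step drawn here, read from left to right, is a hetero-Diels-Alder reaction of a diene with a heterodienophile.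

The saddle point of this step is exo, with the trifluoromethyl group as the reference group, and its reacting atoms form a ring of six atoms. This saddle point and the minima on both sides were optimised at B3LYP-D3(BJ)/def2-SVP; every other level named below is a single point on those geometries. How high is the barrier at each level, and how far does the number differ from one level to the next? What does the dispersion term contribute? And what is the reaction energy at each level?

Here the level is B3LYP-D3(BJ)/def2-SVP in the gas phase, energies are told in electronic energy and a barrier is measured from the separated molecules, save where something else is named. Start at the geometry's own level: at B3LYP-D3(BJ)/def2-SVP, in electronic energy, the D3(BJ) dispersion term lowers the barrier, counted from the separated molecules, by 7.2 kcal/mol. For the next level, with B3LYP-D3(BJ)/def2-SVP as the reference, PBE0-D3(BJ)/def2-SVP//B3LYP-D3(BJ)/def2-SVP gives a barrier, counted from the separated molecules, that is 1.4 kcal/mol lower, in electronic energy in the gas phase. In the same way, with B3LYP-D3(BJ)/def2-SVP as the reference, ωB97X-D/def2-SVP//B3LYP-D3(BJ)/def2-SVP gives a barrier, counted from the separated molecules, that is 4.0 kcal/mol higher, in electronic energy in the gas phase. Last, on a different basis set, with B3LYP-D3(BJ)/def2-SVP as the reference, M06-2X/6-311+G(d,p)//B3LYP-D3(BJ)/def2-SVP gives a barrier, counted from the separated molecules, that is 4.8 kcal/mol higher, in electronic energy in the gas phase.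

What, then, are the barriers themselves? The reference stands as a barrier that comes to 7.2 kcal/mol above the separated molecules, in electronic energy at B3LYP-D3(BJ)/def2-SVP in the gas phase. The first single point yields a barrier that comes to 14.4 kcal/mol above the separated molecules, in electronic energy at B3LYP/def2-SVP//B3LYP-D3(BJ)/def2-SVP in the gas phase. The second yields a barrier that comes to 5.8 kcal/mol above the separated molecules, in electronic energy at PBE0-D3(BJ)/def2-SVP//B3LYP-D3(BJ)/def2-SVP in the gas phase. The calculation also has a barrier that comes to 11.2 kcal/mol above the separated molecules, in electronic energy at ωB97X-D/def2-SVP//B3LYP-D3(BJ)/def2-SVP in the gas phase. The final entry is a barrier that comes to 12.0 kcal/mol above the separated molecules, in electronic energy at M06-2X/6-311+G(d,p)//B3LYP-D3(BJ)/def2-SVP in the gas phase.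

The ring `COC(=O)C1=C(C)C[C@@H](C(F)(F)F)OC1` remains to be set against the two starting molecules. For the step as a whole, the reference level has a reaction energy that comes to -41.4 kcal/mol between the separate, relaxed molecules of the two sides, in electronic energy at B3LYP-D3(BJ)/def2-SVP in the gas phase. The first single point yields a reaction energy that comes to -35.9 kcal/mol between the separate, relaxed molecules of the two sides, in electronic energy at B3LYP/def2-SVP//B3LYP-D3(BJ)/def2-SVP in the gas phase. The second yields a reaction energy that comes to -50.4 kcal/mol between the separate, relaxed molecules of the two sides, in electronic energy at PBE0-D3(BJ)/def2-SVP//B3LYP-D3(BJ)/def2-SVP in the gas phase. The calculation also has a reaction energy that comes to -47.0 kcal/mol between the separate, relaxed molecules of the two sides, in electronic energy at ωB97X-D/def2-SVP//B3LYP-D3(BJ)/def2-SVP in the gas phase. The final entry is a reaction energy that comes to -42.3 kcal/mol between the separate, relaxed molecules of the two sides, in electronic energy at M06-2X/6-311+G(d,p)//B3LYP-D3(BJ)/def2-SVP in the gas phase.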